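Look at the two molecules before you think about any energy. The first is `[CH:1]#[N+:4][CH2-:5]`: a chain of three atoms, with C1 a carbon bearing one hydrogen, N4 in the middle with the formal positive charge, and C5 a methylene end with the formal negative charge. The second is `C[C:7]([N+](=O)[O-])=[CH2:2]`: a double bond C2-C7 in which C2 is a plain methylene end, whereas C7 carries both a methyl group and a nitro group.

Which bonds must form? The three-atom chain has two carbon ends and the alkene has two carbons, so there are two ways to pair them. On path 1, C1-C2 forms and C5-C7 forms, which gives `C[C@@:7]1([N+](=O)[O-])[CH2:2][CH:1]=[N:4][CH2:5]1`. On path 2, C1-C7 forms and C5-C2 forms, which gives `C[C@]1([N+](=O)[O-])C=NCC1`. Either way you get a five-membered ring with the methyl and nitro groups on one ring carbon. What differs is the neighbour of that carbon within the ring.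

What would you say from the structures alone? A forecaster who saw no number reasoned that the chain would donate into the alkene. It thought that the nitro group would make C2 the carbon that takes up a donor best, and that C7 would be the place where negative charge could settle afterwards. The forecaster pictured C1 as the stronger donor of the two chain ends. It reasoned that C1 should therefore pair with C2, and that C5 should close onto the substituted C7. The forecaster argued that path 2 would reverse both of these pairings. The forecaster expected that path 1 would have the lower barrier, and it guessed a size for the gap as well.

One convention before any value: energies are given in electronic energy at ωB97M-V/def2-TZVP//B3LYP-D3(BJ)/def2-SVP in the gas phase, unless something else is named, and a barrier is counted from the separated molecules. On the question of which way round, the blind forecast that path 1 would have the lower barrier holds: the barrier in electronic energy above the separated molecules at ωB97M-V/def2-TZVP//B3LYP-D3(BJ)/def2-SVP in the gas phase on path 2, 2.2 kcal/mol, is higher than that on path 1, 0.8 kcal/mol. And the size of the gap? The blind forecast of 3.0 kcal/mol for the gap by which path 1 would lie below the other, both barriers taken in electronic energy above the separated molecules at ωB97M-V/def2-TZVP//B3LYP-D3(BJ)/def2-SVP in the gas phase, came out 1.6 kcal/mol too large, which counts as a hit.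

Now put the two barriers side by side yourself. In the calculation the barrier in electronic energy above the separated molecules at ωB97M-V/def2-TZVP//B3LYP-D3(BJ)/def2-SVP in the gas phase of path 2 lies 1.4 kcal/mol above that of path 1. From that common zero, path 1 is favoured over path 2, of the paths computed.

How far along the way do the saddle points lie? You need one definition here: by bond order is meant the Wiberg bond order in the IAO basis, at B3LYP-D3(BJ)/def2-SVP. With it, the transition state is early in both paths. Take path 1 and look at its two new bonds: C1-C2 has covered 27% of the way to its product bond order at the transition state of path 1, and C5-C7 has covered 13% of the way to its product bond order. Turn to path 2 and ask the same of its pair: C1-C7 has covered 19% of the way to its product bond order at the transition state of path 2, and C5-C2 has covered 27% of the way to its product bond order. If you average over each pair, the mean share of their change in bond order that the two forming bonds have made at the transition state of path 1, 20%, and that at the transition state of path 2, 23%, are about the same. How evenly do the two bonds of each pair move? On that measure the synchronicity at the transition state of path 1, 0.63, is smaller than that at the transition state of path 2, 0.82.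

What about the two rings once they are closed? For the products, the reaction energy in electronic energy between the separate, relaxed molecules of the two sides at ωB97M-V/def2-TZVP//B3LYP-D3(BJ)/def2-SVP in the gas phase on path 1, -77.6 kcal/mol, is lower than that on path 2, -75.9 kcal/mol.

One last check is worth your time, namely how the barriers look at the level of the geometries themselves. There the barrier in electronic energy above the separated molecules at B3LYP-D3(BJ)/def2-SVP in the gas phase on path 1, -2.8 kcal/mol, is lower than that on path 2, -0.7 kcal/mol.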